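`O=[C:4]1[CH2:7][C:2](Br)=[C:1](C(F)(F)F)[CH2:3][O:5]1>>O=[C:4]=[O:5].FC(F)(F)[C:1]([C:2](Br)=[CH2:7])=[CH2:3]`

`N#Cc1ccc([C:2]2=[C:1](C(F)(F)F)[CH2:3][O:5][C:4](=O)[CH2:7]2)cc1>>N#Cc1ccc([C:2]([C:1](C(F)(F)F)=[CH2:3])=[CH2:7])cc1.O=[C:4]=[O:5]`

The two reactions drawn here belong to one class: read from left to right, each is a retro-hetero-Diels-Alder loss of carbon dioxide from a 3,6-dihydro-2-pyranone to a diene.

The single change between the two structures lies at C2: the bromo member carries a bromine atom there, and the 4-cyanophenyl member carries a benzene ring, bonded to C2 through one ring carbon, with a cyano group at the para position. Each reactant is a six-membered cyclic ester with one carbon-carbon double bond in the ring. Going round the ring, C4 bears the carbonyl oxygen and is bonded to O5 and to the methylene carbon C7; C7 is bonded to C2; C2 is double-bonded to C1, which bears a trifluoromethyl group; C1 is bonded to the methylene carbon C3, and C3 to O5. In both members two ring bonds break, C7-C4 and C3-O5, and the ring falls into two molecules. O5-C4 rises to a double bond, C7-C2 rises to a double bond, C1-C3 rises to a double bond, and C2-C1 drops to a single bond. The varied group thus stands on C2, an atom of neither breaking bond, directly next to C7, which is one end of C7-C4. Its own bond to C2 stays intact. One product of each member is carbon dioxide, made of C4, O5 and the carbonyl oxygen. The other is a diene with methylene ends C7 and C3, and it keeps the varied group on C2 and the trifluoromethyl group on C1.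

Two barriers that lie 1.0 kcal/mol or less apart count as too close to call; all barriers here are electronic energies in the gas phase; both members' barriers are counted from the reactant at its lowest located minimum; the geometries come from B3LYP-D3(BJ)/def2-SVP for both levels.

At B3LYP-D3(BJ)/def2-SVP one finds a barrier of 40.3 kcal/mol for the bromo member and of 38.4 kcal/mol for the 4-cyanophenyl member; the 4-cyanophenyl member's is the lower by 1.9 kcal/mol.

The bromo member comes to a barrier of 45.3 kcal/mol at ωB97M-V/def2-TZVP, the 4-cyanophenyl member to one of 44.2 kcal/mol: the 4-cyanophenyl member has the lower barrier, by 1.1 kcal/mol.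

Set against B3LYP-D3(BJ)/def2-SVP, ωB97M-V/def2-TZVP moves the bromo member's barrier by +5.0 kcal/mol and the 4-cyanophenyl member's by +5.8 kcal/mol; with its sign, as the 4-cyanophenyl member's barrier less the bromo member's, the gap reads -1.9 kcal/mol and then -1.1 kcal/mol: a move of 0.8 kcal/mol.

For the 387 pairs counted in this class, which 306 reactions make up, the sizes of the moves have these medians: 5.7 kcal/mol for a barrier, 0.6 kcal/mol for a gap; for eight of ten gaps the move is 1.3 kcal/mol or less; of the 267 pairs whose gap is called at B3LYP-D3(BJ)/def2-SVP, the order at ωB97M-V/def2-TZVP is the same in 226, the reverse in none and too close to call in 41; this pair is one of those counted.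

Where a further pair of the class comes in, what the gap is at B3LYP-D3(BJ)/def2-SVP serves as the estimate at ωB97M-V/def2-TZVP, and eight of ten stay within 1.3 kcal/mol of that; against a gap's 0.6 kcal/mol, a barrier's own median move is 5.7 kcal/mol: twice as much or more; what is counted is what the change of level does to a pair's gap, not the error of either level.

For this pair the gap's move is 0.8 kcal/mol: within the 1.3 kcal/mol that covers eight cases of ten; the order of the two holds, with the 4-cyanophenyl member the lower at B3LYP-D3(BJ)/def2-SVP as at ωB97M-V/def2-TZVP.

How often such an estimate holds was counted on some computed cases of the class; for further cases it may hold less often.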